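`O=C1CC/[N+:5](=[CH:8]/C2CC2)[N-:6]1.C[N:4]=[CH2:2]`

Let us start with what is on the board. We have a five-membered ring holding two adjacent nitrogens. N6 carries the negative charge and is bonded to the carbon of a carbonyl group. N5 carries the positive charge and a double bond to C8, outside the ring. C8 bears one hydrogen and a cyclopropyl group. The partner is a small imine: N4 bears a methyl group and a double bond to C2, a methylene end.

We write the step with labels as `O=C1CC/[N+:5](=[CH:8]/C2CC2)[N-:6]1.C[N:4]=[CH2:2]>>C[N:4]1[N:6]2C(=O)CC[N:5]2[C@H:8](C2CC2)[CH2:2]1`. C8-C2 is a new bond, and N6-N4 is a new bond. C8-N5 drops to a single bond, and C2-N4 drops to a single bond. A new ring closes through N4, N6, N5, C8 and C2. As drawn, from left to right, this step is a 1,3-dipolar cycloaddition of an azomethine imine to an imine. This way round is one of two ways in which these two partners could add; calculation alone does not settle which way such partners take in an experiment.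

The saddle point in the calculation has the endo shape. Now, what do we mean when we say the barrier of this step? How high does that saddle point stand, and how far does the number travel as we change the kind of energy? What do other levels of theory give on the same structures? What does a continuum medium do? And where does the step end?

To fix our terms, energies are given in electronic energy at ωB97M-V/def2-TZVP//B3LYP-D3(BJ)/def2-SVP in the gas phase and a barrier is counted from the separated molecules, unless something else is named. We begin with the bare electronic energy, where the calculation places a barrier of 25.0 kcal/mol in electronic energy above the separated molecules at ωB97M-V/def2-TZVP//B3LYP-D3(BJ)/def2-SVP in the gas phase. Now we go through the kinds of energy one at a time. Zero-point energy comes in next, and we write down a barrier of 26.3 kcal/mol in electronic energy with zero-point energy above the separated molecules at ωB97M-V/def2-TZVP//B3LYP-D3(BJ)/def2-SVP in the gas phase. With enthalpy we have a barrier of 25.5 kcal/mol in enthalpy above the separated molecules at ωB97M-V/def2-TZVP//B3LYP-D3(BJ)/def2-SVP in the gas phase.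

The free energy of activation is the difference in Gibbs free energy between the saddle point and the separated reactants in their standard state. For this step we write a barrier of 39.1 kcal/mol in free energy (harmonic, 1 atm) above the separated molecules at ωB97M-V/def2-TZVP//B3LYP-D3(BJ)/def2-SVP in the gas phase. The treatment of the low modes is the next choice on the board, and it brings a barrier of 39.4 kcal/mol in free energy (low modes after Grimme, 1 atm) above the separated molecules at ωB97M-V/def2-TZVP//B3LYP-D3(BJ)/def2-SVP in the gas phase. The standard state is our final choice, and the harmonic treatment now gives a barrier of 37.2 kcal/mol in free energy (harmonic, 1 M) above the separated molecules at ωB97M-V/def2-TZVP//B3LYP-D3(BJ)/def2-SVP in the gas phase. With both choices made, we have a barrier of 37.5 kcal/mol in free energy (low modes after Grimme, 1 M) above the separated molecules at ωB97M-V/def2-TZVP//B3LYP-D3(BJ)/def2-SVP in the gas phase. We can run one of these comparisons at the level of the geometries as well. There, the barrier, counted from the separated molecules, rises by 12.2 kcal/mol when free energy (harmonic, 1 M) takes the place of electronic energy at B3LYP-D3(BJ)/def2-SVP in the gas phase.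

Now the level of theory. Level after level on the same structures (the saddle point and the minima on both sides, from B3LYP-D3(BJ)/def2-SVP), the barrier in electronic energy above the separated molecules in the gas phase reads 19.1 kcal/mol at B3LYP-D3(BJ)/def2-SVP, 26.6 kcal/mol at B3LYP/6-31G(d), 18.6 kcal/mol at B3LYP-D3(BJ)/6-31G(d) and 25.0 kcal/mol at ωB97M-V/def2-TZVP. For one comparison, with B3LYP-D3(BJ)/def2-SVP as the reference, B3LYP/6-31G(d)//B3LYP-D3(BJ)/def2-SVP gives a barrier, counted from the separated molecules, that is 7.5 kcal/mol higher, in electronic energy in the gas phase. For the other, with B3LYP-D3(BJ)/def2-SVP as the reference, B3LYP-D3(BJ)/6-31G(d)//B3LYP-D3(BJ)/def2-SVP moves the barrier, counted from the separated molecules, by no more than 0.5 kcal/mol, in electronic energy in the gas phase: the two values count as about the same.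

Three continuum calculations remain on the board. In the first, going from the gas phase to a conductor-like polarizable continuum model of acetonitrile at B3LYP-D3(BJ)/def2-SVP, in electronic energy, raises the barrier, counted from the separated molecules, by 1.8 kcal/mol. In the second, going from the gas phase to the SMD (solvation model based on density) continuum model of acetonitrile at B3LYP-D3(BJ)/def2-SVP, in electronic energy, moves the barrier, counted from the separated molecules, by 0.8 kcal/mol: the two values count as about the same. In the third, going from the gas phase to the SMD (solvation model based on density) continuum model of toluene at B3LYP-D3(BJ)/def2-SVP, in electronic energy, raises the barrier, counted from the separated molecules, by 1.2 kcal/mol.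

Where does the step lead? The step has a reaction energy that comes to -7.4 kcal/mol in electronic energy between the minima at the two ends of the path at ωB97M-V/def2-TZVP//B3LYP-D3(BJ)/def2-SVP in the gas phase. The step also has a reaction energy that comes to -2.6 kcal/mol in electronic energy between the minima at the two ends of the path at B3LYP-D3(BJ)/def2-SVP in the gas phase.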